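On the left of `C=C(/[CH:4]=[CH:2]\O)[N:9](C)N>>C=C1[CH-:4][C@@H:2](O)[N@+:9]1(C)N`, C2 carries a hydroxyl group and a hydrogen, C4 carries a hydrogen, and N9 carries a methyl group and an amino group. The bonds that change in this step: a carbon-nitrogen bond forms and a carbon-carbon double bond becomes a single bond; the members of its class, steps that start from one molecule, drawn from a public data set and recomputed here, share this pattern. The sorting looks at the changing bonds and at which of them share an atom, at nothing beyond in the molecule; the members hold up to 10 non-hydrogen atoms.

What is the reactant? `C=C(/[CH:4]=[CH:2]\O)[N:9](C)N` is an open chain of four carbons with two carbon-carbon double bonds: a methylene end, an unlabelled carbon, then C4 and C2. N9 is bonded to the unlabelled carbon, and the hydroxyl group stands on the other end of the chain. The molecule is drawn neutral.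

Which atoms join? The path from N9 to C2 runs through the unlabelled carbon and C4, so the new bond links two atoms of one molecule. N9-C2 forms, and C2-C4 drops to a single bond.

What is new in the product? `C=C1[CH-:4][C@@H:2](O)[N@+:9]1(C)N` holds a four-membered ring of N9, C2, C4 and the unlabelled carbon. N9 now bears a formal positive charge, with its methyl group, its amino group, C2 and the unlabelled carbon around it, and it is a stereocentre. C4 bears a formal negative charge. C2 has become a stereocentre, with its hydroxyl group, its hydrogen, N9 and C4 around it.

Counted from the minimum at the reactant end of the path: electronic energies, gas phase, geometries from B3LYP-D3(BJ)/def2-SVP throughout. -1.7 kcal/mol: by so much this step's barrier moves from M06-2X/def2-TZVP, 60.7 kcal/mol, to ωB97M-V/def2-TZVP, 59.0 kcal/mol. For that change the class's median is -1.2 kcal/mol over 96 steps computed alike; eight of ten lie between -2.0 kcal/mol and 0.0 kcal/mol; this step lies inside that span. The barrier at ωB97M-V/def2-TZVP of a next step computed alike is estimated by its barrier at M06-2X/def2-TZVP with the class's median added, give or take 1.2 kcal/mol: it held in eight of ten or more of these steps. With nothing added this step's barriers at M06-2X/def2-TZVP and at ωB97M-V/def2-TZVP lie 1.7 kcal/mol apart; once the median is added the distance is 0.5 kcal/mol (the sum: 59.5 kcal/mol): within the allowance. This step is one of the 96 steps counted.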